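`CC(C)/[CH:1]=[S+:8]/[O-:3].CC[C:5]#[CH:7]`

Two bonds have to be made, C1-C7 and O3-C5, and nothing has to be cut outright: C1-S8 drops to a single bond, and C7-C5 drops from a triple to a double bond. The whole change, as drawn, is `CC(C)/[CH:1]=[S+:8]/[O-:3].CC[C:5]#[CH:7]>>CC[C:5]1=[CH:7][C@@H:1](C(C)C)[S:8][O:3]1`.

One starting molecule is `CC(C)/[CH:1]=[S+:8]/[O-:3]`. Its working end is a chain of three atoms: C1, S8 and O3. C1 carries one hydrogen and an isopropyl group and is double-bonded to S8. S8 carries a formal positive charge and O3 a formal negative charge, and the drawing places the isopropyl group trans to O3 across the double bond.

The other starting molecule is `CC[C:5]#[CH:7]`. Its triple bond has two different ends: C7 carries a hydrogen, and C5 carries an ethyl group.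

The product is `CC[C:5]1=[CH:7][C@@H:1](C(C)C)[S:8][O:3]1`. It holds a five-membered ring of three carbons, one sulfur and one oxygen, and it has no formal charges left. Going round the ring from S8, the atoms run O3, C5, C7, C1 and back to S8. The ethyl group stays on C5, which now has O3 as a neighbour, and the ring's double bond runs between C5 and C7. C7 keeps its hydrogen. C1 keeps its hydrogen and its isopropyl group, stands between C7 and S8, and is now a stereocentre, drawn as one configuration. S8 ends up with two single bonds, one to C1 and one to O3, and the link between S8 and O3 is drawn single on both sides of the arrow.

This reaction's class has a card, which rests on 44 reactions of our own computing; each is, as drawn, a 1,3-dipolar cycloaddition of a sulfine (a thiocarbonyl oxide) to an alkyne, and has a path that joins its two ends; all of them are computed here along the path that bonds the substituted carbon of the alkyne to the oxygen end of the dipole, and vary in the group trans to the oxygen on the thiocarbonyl S-oxide's hydrogen-bearing carbon and in the group on the triple bond. A barrier counts from the separated molecules; all energies are electronic, at ωB97M-V/def2-TZVP//B3LYP-D3(BJ)/def2-SVP in the gas phase. From 15.9 kcal/mol to 20.4 kcal/mol run the middle eight tenths of the card's barriers; the median of all is 17.9 kcal/mol. The card's test on itself: each member is left out in turn and given the median of the others; the mean absolute error is 1.3 kcal/mol, and 75% of the estimates lie within two kcal/mol. Made without this reaction, the estimate is 17.9 kcal/mol. The calculation gives a barrier of 20.4 kcal/mol. This barrier lies at the upper edge of the span in which eight of ten of the card's barriers lie. The estimate came out 2.5 kcal/mol too low, a miss larger than the card's mean error of 1.3 kcal/mol. At the saddle point, C1-C7: between 2.06 Å and 2.24 Å in eight of ten of the card's reactions, 2.09 Å by the card's estimate, 2.15 Å in the calculation; O3-C5: between 2.13 Å and 2.42 Å in eight of ten of the card's reactions, 2.36 Å by the card's estimate, 2.29 Å in the calculation. As judged by how far its bonds have changed, the saddle point is early.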